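The reactant `C[C@H]1[C@H]2[CH2:8][O:6][C@@H]12` is a bicyclic ether. A three-membered carbon ring that carries a methyl group shares one edge with a four-membered ring, and that four-membered ring contains the oxygen O6 and the methylene carbon C8. C8 bears the two hydrogens H8a and H8b; its other two neighbours are O6 and a carbon of the three-membered ring. With labels the step is written `C[C@@H]1[C@H]2[C@@H]1[CH2:8][O:6]2>>C[C@@H]1[C@H]2[C@@H]1[C-:8]=[O+:6]2.[H][H]`. Read off the drawing, C8-H8a breaks, C8-H8b breaks, and H8a-H8b forms, so that dihydrogen `[H][H]` leaves from a single carbon. What remains is `C[C@H]1[C@H]2[C-:8]=[O+:6][C@@H]12`, in which C8 has only two neighbours and is drawn with a formal negative charge next to a formally positive O6. In the drawn product C8-O6 rises to a double bond. The methyl group, the three-membered ring and the stereocentres appear unchanged on both sides of the arrow.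

From the structures alone, a forecaster reasoned as follows. It reasoned that two strong bonds from carbon to hydrogen would have to be given up before the new bond between the hydrogens could repay much. The forecaster thought that the only compensation would be the lone pair of the neighbouring oxygen supporting the divalent carbon, so the barrier was expected to be very high. The forecaster judged the product to be a high-energy species, and it reasoned that the saddle point should therefore lie late. The two bonds at C8 were expected to stretch unevenly, with C8-H8a lengthening and H8a swinging toward H8b, so that C8-H8a would change before H8a-H8b. The forecaster pictured no possible intermediate between the two ends, so the path was expected to run in one stage.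

Now the path itself, from the reactant end onward. For the bookkeeping of bonds, the charges are IAO charges and the bond orders are of Wiberg's kind, in the IAO basis. For the energies, barriers are counted from the minimum at the reactant end of the path; unless something else is named they are given in electronic energy, in the gas phase, at B3LYP-D3(BJ)/def2-SVP. The place to look on the way up is the triangle of C8, H8a and H8b, with the distance between the two hydrogens set against the two bonds that tie them to carbon: 27% into the stretch of the path in which the bonds change, the electronic energy at B3LYP-D3(BJ)/def2-SVP in the gas phase stands at 84.9 kcal/mol above the minimum at the reactant end of the path; H8a-H8b is 1.14 Å long (bond order 0.17), C8-H8a is 1.75 Å long (0.63), C8-H8b is 1.15 Å long (0.76). Where is the top of the profile? Counted along the same stretch, the transition state lies at 39% of the stretch of the path in which the bonds change. Regarding that position, the blind forecast that the transition state would be late does not hold: judged by how far the bond changes have come, the transition state is central. At the top the calculation finds an 88.0 kcal/mol barrier in electronic energy above the minimum at the reactant end of the path at B3LYP-D3(BJ)/def2-SVP in the gas phase. A single-point energy on the same geometry yields a 91.7 kcal/mol barrier in electronic energy above the minimum at the reactant end of the path at ωB97M-V/def2-TZVP//B3LYP-D3(BJ)/def2-SVP in the gas phase. As to the height, the blind forecast of 88.0 kcal/mol for the barrier in electronic energy above the minimum at the reactant end of the path at B3LYP-D3(BJ)/def2-SVP in the gas phase came out exactly right, which counts as a hit.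

Do the three bonds of the triangle change one by one? Each has its own midpoint: C8-H8a is half changed at 38% of the stretch of the path in which the bonds change, C8-H8b is half changed at 45% of that stretch, and H8a-H8b is half changed at 46% of that stretch. The blind forecast that C8-H8a would change before H8a-H8b along the path has the numbers leaning in its favour: they put C8-H8a ahead, though not by enough on every measure for a firm call. For the pair that involves H8b, at the transition state, C8-H8b and H8a-H8b are about equally far along. The blind forecast that the path would run in one stage holds: the path runs in one stage. What remains to inspect is the far end of the stretch, where the two hydrogens and the ring carbon they came from can be looked at once again: 100% into the stretch of the path in which the bonds change, the electronic energy at B3LYP-D3(BJ)/def2-SVP in the gas phase stands at 79.9 kcal/mol above the minimum at the reactant end of the path; H8a-H8b is 0.78 Å long (bond order 0.92), C8-H8a is 2.73 Å long (0.06), C8-H8b is 2.06 Å long (0.07).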